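`N#Cc1cccc([C:4]2=[C:6](C(F)(F)F)[CH2:1][O:3][C:9](=O)[CH2:8]2)c1`

The two alkene carbons of the ring carry the groups: C4 holds an aryl group, a phenyl ring with a cyano group at the meta position, and C6 holds a trifluoromethyl group. Next to C6 stands C1, a methylene carbon bonded to the ring oxygen O3. Next to C4 stands C8, another methylene carbon, bonded to the carbonyl carbon C9. C9 is also bonded to O3, and it carries the carbonyl oxygen. Written out with its labels, the starting material is `N#Cc1cccc([C:4]2=[C:6](C(F)(F)F)[CH2:1][O:3][C:9](=O)[CH2:8]2)c1`. It is a cyclic ester with a six-membered ring and one carbon-carbon double bond in that ring.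

The whole change as drawn is `N#Cc1cccc([C:4]2=[C:6](C(F)(F)F)[CH2:1][O:3][C:9](=O)[CH2:8]2)c1>>N#Cc1cccc([C:4]([C:6](C(F)(F)F)=[CH2:1])=[CH2:8])c1.O=[C:9]=[O:3]`. The ring comes apart at two bonds: C8-C9 breaks and C1-O3 breaks. C9 leaves with O3 and the carbonyl oxygen as carbon dioxide, `O=[C:9]=[O:3]`, and O3-C9 rises to a double bond. The four carbons left behind form an open chain, running C8, C4, C6, C1. In that chain C8-C4 rises to a double bond, C6-C1 rises to a double bond, and C4-C6 drops to a single bond.

The organic product is the diene `[CH2:8]=[C:4]([C:6](=[CH2:1])C(F)(F)F)c1cccc(C#N)c1`. C8 and C1 are its two methylene ends, and C4 and C6 are its two inner carbons. The aryl group stays on C4 and the trifluoromethyl group stays on C6, so the two groups end up on neighbouring carbons joined by a single bond. The cyano group keeps its place on the phenyl ring, meta to the bond that ties that ring to C4.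

38 reactions that we have computed ourselves make up a card of this reaction's class: each, as drawn, a retro-hetero-Diels-Alder loss of carbon dioxide from a 3,6-dihydro-2-pyranone to a diene, each with a path that joins its two ends; all of them start from a 3,6-dihydro-2-pyranone with groups at positions 4 and 5, and have an aryl or hetaryl group as their varied group. At ωB97M-V/def2-TZVP//B3LYP-D3(BJ)/def2-SVP in the gas phase, all energies are electronic; a barrier counts from the minimum at the reactant end of the path. The card's barriers have a median of 44.5 kcal/mol; eight of ten lie between 43.0 kcal/mol and 48.5 kcal/mol. How far such an estimate carries, the members show: left out in turn and given the median of the others, they are missed by 1.7 kcal/mol on the mean; for 71% of them the estimate lies within two kcal/mol. Made without this reaction, the estimate is 44.6 kcal/mol. Calculated, the barrier is 43.6 kcal/mol. Among the card's barriers this one lies inside the span that holds eight of ten. The estimate is 1.0 kcal/mol too high; this miss is smaller than the card's mean error, 1.7 kcal/mol. At the saddle point, for C8-C9 eight of ten of the card's reactions have 1.70 Å to 1.78 Å, the card estimates 1.75 Å, and the calculation gives 1.77 Å; for C1-O3 eight of ten of the card's reactions have 2.17 Å to 2.25 Å, the card estimates 2.22 Å, and the calculation gives 2.18 Å. Judged by how far the bond changes have come, the transition state is central.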